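`C[CH:6]1[O:1][C:4](=O)[O:7]1`

Two bonds have to be broken here: C6-O7 breaks and C4-O1 breaks. Nothing new is joined. The starting material `C[CH:6]1[O:1][C:4](=O)[O:7]1` is a small ring as drawn: the carbon C6, which carries a methyl group and one hydrogen, is tied through O1 and through O7 to the carbonyl carbon C4. Cutting the ring at these two places leaves two pieces. O1 stays with C6, and C6-O1 rises to a double bond, which gives `C[CH:6]=[O:1]`. O7 stays with C4, and C4-O7 rises to a double bond, which gives `O=[C:4]=[O:7]`. The whole step reads `C[CH:6]1[O:1][C:4](=O)[O:7]1>>C[CH:6]=[O:1].O=[C:4]=[O:7]`.

At the saddle point the reacting atoms O1, C4, O7 and C6 form a ring of four atoms. The saddle point and the minima on both sides of it were optimised at B3LYP-D3(BJ)/def2-SVP in the gas phase; each of the other levels is a single point on those geometries.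

For a chemist who wants to use such a result, the open questions are practical ones. How high is the climb to this saddle point at the level of the geometries? What do the other levels say for the same climb? How much energy separates the two ends of the path? And by how much does the barrier move when the level is changed?

A word on bookkeeping comes before any number: energies are given in electronic energy at B3LYP-D3(BJ)/def2-SVP in the gas phase, unless something else is named, and a barrier is counted from the minimum at the reactant end of the path.

Now the barriers, one level after another: the barrier in electronic energy above the minimum at the reactant end of the path in the gas phase, always with the saddle point and the minima on both sides as optimised at B3LYP-D3(BJ)/def2-SVP, comes to 29.1 kcal/mol at B3LYP-D3(BJ)/def2-SVP, 33.7 kcal/mol at M06-2X/def2-TZVP and 31.5 kcal/mol at ωB97M-V/def2-TZVP.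

The reaction energies come next, in the same order of levels. For the level of the geometries, the calculation finds a reaction energy in electronic energy between the minima at the two ends of the path at B3LYP-D3(BJ)/def2-SVP in the gas phase that comes to -15.9 kcal/mol. The second level yields a reaction energy in electronic energy between the minima at the two ends of the path at M06-2X/def2-TZVP//B3LYP-D3(BJ)/def2-SVP in the gas phase that comes to -11.7 kcal/mol. The third level arrives at a reaction energy in electronic energy between the minima at the two ends of the path at ωB97M-V/def2-TZVP//B3LYP-D3(BJ)/def2-SVP in the gas phase that comes to -12.8 kcal/mol.

That leaves the shifts of the barrier against the level of the geometries. For the second level, in electronic energy in the gas phase, the change from B3LYP-D3(BJ)/def2-SVP to M06-2X/def2-TZVP//B3LYP-D3(BJ)/def2-SVP raises the barrier, counted from the minimum at the reactant end of the path, by 4.7 kcal/mol. For the third level, in electronic energy in the gas phase, the change from B3LYP-D3(BJ)/def2-SVP to ωB97M-V/def2-TZVP//B3LYP-D3(BJ)/def2-SVP raises the barrier, counted from the minimum at the reactant end of the path, by 2.4 kcal/mol.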